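Let us put the step on the board: `O=[N+]([O-])c1cccc(/[CH:9]=[CH:6]\[CH2:8][O:4][C:7]#[N:2])c1>>O=[N+]([O-])c1cccc([C@@H:9]([N:2]=[C:7]=[O:4])[CH:6]=[CH2:8])c1`. On the left, C9 carries the nitro-substituted aryl ring and is joined by a double bond to C6. C8 is a methylene group bearing O4, and O4 holds the cyano group, with C7 triple-bonded to N2. On the right, C9 holds the same ring, the nitrogen of the isocyanate group and a vinyl group. Reading the two sides against each other, we see that N2-C9 forms and O4-C8 breaks. Meanwhile C7-O4 rises to a double bond, C8-C6 rises to a double bond, C7-N2 drops to a double bond and C6-C9 drops to a single bond. The transition state has the reacting atoms in a ring of six atoms.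

As drawn, from left to right, this step is a [3,3]-sigmatropic rearrangement of an allylic cyanate or thiocyanate to an isocyanate or isothiocyanate.

What would we say from the drawing alone? The forecaster reasoned that the change from cyanate to isocyanate should supply the driving force. It expected the lost conjugation between alkene and aryl ring to pay back part of that gain. It concluded that the step should run clearly downhill. For the climb, the forecaster judged that a shift along such a heteroatom-rich chain should be facile. It thought that the nitro-substituted ring should neither assist nor hinder bond formation at C9. It assumed that the geometry of the alkene would add no unusual cost.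

So how high is the climb? Here the level is ωB97M-V/def2-TZVP//B3LYP-D3(BJ)/def2-SVP in the gas phase, energies are told in electronic energy and a barrier is measured from the reactant at its lowest located minimum, save where something else is named. The calculation finds a 19.5 kcal/mol barrier at ωB97M-V/def2-TZVP//B3LYP-D3(BJ)/def2-SVP in the gas phase, in electronic energy, above the reactant at its lowest located minimum. The blind forecast of 22.0 kcal/mol for the barrier in electronic energy above the reactant at its lowest located minimum at ωB97M-V/def2-TZVP//B3LYP-D3(BJ)/def2-SVP in the gas phase came out 2.5 kcal/mol too high.

One saddle point carries several kinds of energy, so we take them in turn. Zero-point energy is the energy of vibration that a molecule keeps even in its lowest vibrational state. With that term in place, we reach an 18.0 kcal/mol barrier at ωB97M-V/def2-TZVP//B3LYP-D3(BJ)/def2-SVP in the gas phase, in electronic energy with zero-point energy, above the reactant at its lowest located minimum. Enthalpy comes next, with a 17.7 kcal/mol barrier at ωB97M-V/def2-TZVP//B3LYP-D3(BJ)/def2-SVP in the gas phase, in enthalpy, above the reactant at its lowest located minimum. Free energy brings us to a 19.0 kcal/mol barrier at ωB97M-V/def2-TZVP//B3LYP-D3(BJ)/def2-SVP in the gas phase, in free energy (harmonic, 1 atm), above the reactant at its lowest located minimum. Treating the low modes after Grimme, we write down an 18.5 kcal/mol barrier at ωB97M-V/def2-TZVP//B3LYP-D3(BJ)/def2-SVP in the gas phase, in free energy (low modes after Grimme, 1 atm), above the reactant at its lowest located minimum. Then the standard state: the harmonic treatment shows a 19.0 kcal/mol barrier at ωB97M-V/def2-TZVP//B3LYP-D3(BJ)/def2-SVP in the gas phase, in free energy (harmonic, 1 M), above the reactant at its lowest located minimum, and the Grimme treatment shows an 18.5 kcal/mol barrier at ωB97M-V/def2-TZVP//B3LYP-D3(BJ)/def2-SVP in the gas phase, in free energy (low modes after Grimme, 1 M), above the reactant at its lowest located minimum.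

Now we keep the structures and change the method. One set of structures, the saddle point and the minima on both sides as optimised at B3LYP-D3(BJ)/def2-SVP, gives a barrier in electronic energy above the reactant at its lowest located minimum in the gas phase of 14.7 kcal/mol at B3LYP-D3(BJ)/def2-SVP, 12.5 kcal/mol at B3LYP-D3(BJ)/def2-TZVP, 19.1 kcal/mol at ωB97X-D/6-311+G(d,p), 21.9 kcal/mol at ωB97X-D/def2-SVP and 19.5 kcal/mol at ωB97M-V/def2-TZVP. Staying with the functional of the geometry, with B3LYP-D3(BJ)/def2-SVP as the reference, B3LYP-D3(BJ)/def2-TZVP//B3LYP-D3(BJ)/def2-SVP gives a barrier, counted from the reactant at its lowest located minimum, that is 2.2 kcal/mol lower, in electronic energy in the gas phase. Next on the board, with B3LYP-D3(BJ)/def2-SVP as the reference, ωB97X-D/6-311+G(d,p)//B3LYP-D3(BJ)/def2-SVP gives a barrier, counted from the reactant at its lowest located minimum, that is 4.4 kcal/mol higher, in electronic energy in the gas phase. Beside it we note that, with B3LYP-D3(BJ)/def2-SVP as the reference, ωB97X-D/def2-SVP//B3LYP-D3(BJ)/def2-SVP gives a barrier, counted from the reactant at its lowest located minimum, that is 7.2 kcal/mol higher, in electronic energy in the gas phase.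

And where does the step lead? The step shows a -25.1 kcal/mol reaction energy at ωB97M-V/def2-TZVP//B3LYP-D3(BJ)/def2-SVP in the gas phase, in electronic energy, between the minima at the two ends of the path. We also have a -28.4 kcal/mol reaction energy at B3LYP-D3(BJ)/def2-SVP in the gas phase, in electronic energy, between the minima at the two ends of the path. The calculation adds a -25.3 kcal/mol reaction energy at ωB97M-V/def2-TZVP//B3LYP-D3(BJ)/def2-SVP in the gas phase, in electronic energy, between the reactant and the product, each at its lowest located minimum. The blind forecast of -19.0 kcal/mol for the reaction energy in electronic energy between the reactant and the product, each at its lowest located minimum at ωB97M-V/def2-TZVP//B3LYP-D3(BJ)/def2-SVP in the gas phase came out 6.3 kcal/mol too high.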